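Question: for the step `[O-]C=[C:9]([NH2:2])[NH:3][CH2+:8]>>[H]/[N:2]=[C:9](/C=O)[NH:3][CH3:8]`, which bonds change, what does the saddle point look like, and what are the energies in both directions?

The reacting atoms form a ring of five at the transition state: H2, N2, C9, N3 and C8. In the reactant `[O-]C=[C:9]([NH2:2])[NH:3][CH2+:8]`, C9 carries two nitrogen atoms. N2 belongs to an amino group and holds H2. N3 holds one hydrogen and the methylene carbon C8, which is drawn with a positive formal charge. The remaining neighbour of C9 is a carbon, drawn double-bonded to it, that bears the oxygen with the negative formal charge. In the product `[H]/[N:2]=[C:9](/C=O)[NH:3][CH3:8]`, the former H2 stands on C8, which has become a methyl carbon, N2 is drawn double-bonded to C9, and the oxygen end is drawn as an aldehyde, with its carbon now single-bonded to C9 and double-bonded to the oxygen. One bond breaks, N2-H2, and one bond forms, C8-H2. The formal charges of the reactant are absent in the product.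

Three questions are open. How long are the two bonds to H2 at the saddle point? What share of its change has each made there? Does H2 carry a different charge there than in the reactant?

The energies at B97-D3/def2-mSVP are electronic energies in the gas phase, each side as the set optimised it: the energies and the saddle point come from the data set of Grambow, Pattanaik and Green, which checked that the motion of the imaginary mode fits the bonds that change and reports no path followed down from the saddle point. Ours, at B3LYP-D3(BJ)/def2-SVP on the set's geometries, are the bond orders (Wiberg, IAO basis), the IAO charges and any energy named at that level. The set lists the step the other way round, so the barrier at the set's level is counted from the set's energies of the saddle point and of the side told here as the reactant.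

As reference for the bond that breaks, the optimised structure has an N2-H2 distance of 1.02 Å in the reactant, and for the bond that forms there is a C8-H2 distance of 1.10 Å in the product. The saddle point shows lengths of 1.36 Å for N2-H2 and 1.50 Å for C8-H2 at the transition state. On the shares of change: N2-H2 has made 49% of its change in bond order, and C8-H2 has made 49% of its change in bond order. The skeleton of the ring has a bond order of 1.34 for C9-N2 and a bond order of 1.16 for C8-N3. On the position of the saddle point, the transition state is central.

For the hydrogen itself, the charge analysis assigns a charge of 0.24 e on H2 in the reactant and a charge of 0.16 e on H2 at the transition state. The carbon that receives it has a charge of -0.27 e on C8 in the reactant and a charge of -0.35 e on C8 at the transition state.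

Now the energies. The calculation gives a 30.8 kcal/mol barrier above the reactant. Comparing the two sides yields a -20.9 kcal/mol reaction energy. The way back has a reverse barrier above the product that comes to 51.7 kcal/mol.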